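On seeing the two structures, the forecaster thought of a six-centre ene-type addition, with the three-membered ring as the hydrogen-giving partner and the cyano group as the receiver. The reactants are `[H]/N=[C:9]1\C[CH:4]1[CH2:8]C` and `N[C:7]#[N:1]`, and the single product is `[H]/N=[C:9](C/[CH:4]=[CH:8]\C)/[C:7](N)=[N:1]\[H]`. Set side by side, the drawn structures fix the bookkeeping. C7-C9 forms and N1-H8 forms. C9-C4 breaks, which opens the three-membered ring, and C8-H8 breaks. C4-C8, single in the reactant, rises to a double bond. C7-N1, drawn triple in the reactant, is drawn double in the product. The six reacting atoms make up a ring at the saddle point.

The forecaster reasoned that the opening of the small ring and the change of the cyano group into an amidine-like unit should give the step a strong drive toward the product. It reasoned that cleaving a ring bond and moving a hydrogen in one motion would demand much reorganisation, and that a nitrile should be a poor receiver in additions of this type. The barrier was expected to reflect both considerations, with ring opening taking something off it. For the geometry, the forecaster pictured the new carbon-carbon contact as still long and the carbon-hydrogen bond as stretched. The forecaster judged that the drive toward the product would pull the saddle point toward the reactant side, but that the need to develop all bonds at once should offset this; its guess for the position was central.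

The geometry of the saddle point comes next: the calculation gives 1.84 Å for C7-C9 and 1.45 Å for N1-H8 and 1.64 Å for C9-C4 and 1.20 Å for C8-H8 at the transition state. To say what these distances mean for the bonding a convention is needed: the bond orders are of Wiberg's kind, in the IAO basis and the charges are IAO charges, at B3LYP-D3(BJ)/def2-SVP on the data set's geometries. On the bond between the two molecules and on the ring bond, C7-C9 has made 57% of its change in bond order at the transition state, and C9-C4 has made 28% of its change in bond order. On the two bonds to the hydrogen, C8-H8 has made 36% of its change in bond order, and N1-H8 has made 33% of its change in bond order. Two pairs can be compared directly: C7-C9 is further along than C9-C4 at the transition state, and C7-C9 is further along than C8-H8 at the transition state. Over the whole set, on average the four forming and breaking bonds stand at 39% of their change in bond order at the transition state, and the calculation gives a synchronicity of 0.84 at the transition state. The two bonds that only alter in order appear as C4-C8 with a bond order of 1.15 at the transition state and C7-N1 with a bond order of 2.11.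

For the energies a further convention applies: barriers are counted from the separate reactants, each as the data set optimised it on its own; unless something else is named they are given in electronic energy, in the gas phase, at B3LYP-D3/TZVP. The RGD1 data set gives the energies, at B3LYP-D3/TZVP; ours, on the set's geometries, are the bond orders and charges, at B3LYP-D3(BJ)/def2-SVP; the set assigned the saddle point to this reaction with a trained classifier, and it reports no path followed from it at a DFT level. For the forward direction the calculation gives a barrier of 48.3 kcal/mol in electronic energy at B3LYP-D3/TZVP in the gas phase (above the separate reactants, each as the data set optimised it on its own). Between the two sides it gives a -39.0 kcal/mol reaction energy in electronic energy at B3LYP-D3/TZVP in the gas phase (between the molecules of the two sides, each as the data set optimised it on its own). The way back has an 87.3 kcal/mol reverse barrier in electronic energy at B3LYP-D3/TZVP in the gas phase (above the product as the data set optimised it on its own).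

The verdicts can now be taken item by item. On the height of the saddle point: the blind forecast of 33.0 kcal/mol for the barrier in electronic energy at B3LYP-D3/TZVP in the gas phase (above the separate reactants, each as the data set optimised it on its own) lies 15.3 kcal/mol under the calculated value. On the carbon-carbon distance: the blind forecast of 2.10 Å for C7-C9 at the transition state is 0.26 Å longer than the calculated value. On the carbon-hydrogen distance: the forecast of 1.35 Å for C8-H8 is 0.15 Å longer than the calculated value and counts as a hit. On the position of the saddle point: the blind forecast that the transition state would be central does not hold: this is an early transition state.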